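`C[C@H:2]1[CH:9]=[C:7](C(F)(F)F)[CH2:5][S:6]1(=O)=O`

Let us start with what sits around the reacting atoms. C2 carries a methyl group and a hydrogen, and it is bonded to S6 and to C9. C9 carries one hydrogen and is doubly bonded to C7. C7 bears the trifluoromethyl group and is bonded to C5, a plain methylene. C5 closes the loop to S6, and S6 carries its two doubly bonded oxygens. The drawn ring has five members. We write the reactant of the Z-alkene path as `C[C@H:2]1[CH:9]=[C:7](C(F)(F)F)[CH2:5][S:6]1(=O)=O` and that of the E-alkene path as `C[C@@H:2]1[CH:9]=[C:7](C(F)(F)F)[CH2:5][S:6]1(=O)=O`. The two drawings differ in the handedness at C2 alone: they are mirror images, and either enantiomer can take either path.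

Now the fork. The list of changing bonds is one list for both paths. C2-S6 breaks and C5-S6 breaks, and sulfur dioxide leaves. C2-C9 rises to a double bond, C7-C5 rises to a double bond, and C9-C7 drops to a single bond. Written out with its labels, the Z-alkene path is `C[C@H:2]1[CH:9]=[C:7](C(F)(F)F)[CH2:5][S:6]1(=O)=O>>C/[CH:2]=[CH:9]\[C:7](C(F)(F)F)=[CH2:5].O=[S:6]=O`. What separates the two paths is the geometry of the alkene in the product: the Z-alkene path ends in `C=C(/C=C\C)C(F)(F)F`, the E-alkene path in `C=C(/C=C/C)C(F)(F)F`, each beside `O=S=O`.

What would we say from the structures alone? The forecaster pictured C2 and C5 turning in a disrotatory sense during the ring opening. The forecaster reasoned that the methyl group on C2 would have to swing either outward or inward. An outward swing should give the E-alkene, and an inward swing should give the Z-alkene. An inward methyl would be pushed toward the hydrogens on C5, and the forecaster reasoned that this push would burden the Z-alkene path. The outward methyl would meet only open space and the hydrogen on C9. The forecaster judged that the trifluoromethyl group on C7 would act almost identically on both transition states. The forecaster expected that the E-alkene path would have the lower barrier, and it guessed a size for the gap as well.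

Barriers are counted from the reactant at its lowest located minimum; unless something else is named they are given in electronic energy, in the gas phase, at ωB97M-V/def2-TZVP//B3LYP-D3(BJ)/def2-SVP. The blind forecast that the E-alkene path would have the lower barrier holds: the barrier in electronic energy above the reactant at its lowest located minimum at ωB97M-V/def2-TZVP//B3LYP-D3(BJ)/def2-SVP in the gas phase on the E-alkene path, 33.3 kcal/mol, is lower than that on the Z-alkene path, 38.7 kcal/mol. As to the size of the gap, the blind forecast of 3.0 kcal/mol for the gap by which the E-alkene path would lie below the other, both barriers taken in electronic energy above the reactant at its lowest located minimum at ωB97M-V/def2-TZVP//B3LYP-D3(BJ)/def2-SVP in the gas phase, came out 2.4 kcal/mol too small.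

Now we walk up to the two transition states, and one convention comes along: the bond orders are of Wiberg's kind, in the IAO basis, at B3LYP-D3(BJ)/def2-SVP. The transition state is central in both paths. Setting the two saddle points beside each other on the board, the two paths are about the same in the C2-S6 distance, the share of its change in bond order that C2-S6 has made and the share of its change in bond order that C5-S6 has made, all at the transition state. We take the Z-alkene path and look at its two breaking bonds: the optimised structure has 2.42 Å for C2-S6 and 2.33 Å for C5-S6 at the Z-alkene transition state. Over on the E-alkene path, the same pair of bonds shows 2.42 Å for C2-S6 and 2.26 Å for C5-S6 at the E-alkene transition state.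

Setting the two barriers side by side, the barrier in electronic energy above the reactant at its lowest located minimum at ωB97M-V/def2-TZVP//B3LYP-D3(BJ)/def2-SVP in the gas phase of the E-alkene path lies 5.4 kcal/mol below that of the Z-alkene path, and the E-alkene path is favoured over the Z-alkene path, of the paths computed.

What about the far ends of the two paths, the dienes with sulfur dioxide beside them? Turning to those, the reaction energy in electronic energy between the separate, relaxed molecules of the two sides at ωB97M-V/def2-TZVP//B3LYP-D3(BJ)/def2-SVP in the gas phase on the Z-alkene path, 18.6 kcal/mol, is higher than that on the E-alkene path, 16.4 kcal/mol. One further pair of barriers belongs on the board, and the barrier in electronic energy above the reactant at its lowest located minimum at B3LYP-D3(BJ)/def2-SVP in the gas phase on the Z-alkene path, 24.0 kcal/mol, is higher than that on the E-alkene path, 20.1 kcal/mol.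

Let us go back to the two saddle points and write one bond in adjacent columns: C5-S6 at the Z-alkene transition state, 2.33 Å, is longer than that bond at the E-alkene transition state, 2.26 Å. And the C5-S6 distance at the transition state, does it go with the barrier here?

In this pair the lower barrier in electronic energy above the reactant at its lowest located minimum at ωB97M-V/def2-TZVP//B3LYP-D3(BJ)/def2-SVP in the gas phase goes with the shorter C5-S6 distance at the transition state.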